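In the step `CC(=O)O[C@H]1C(C)(C)[C@@H:8]2[CH:1]=[CH:5][C@H:7]1[C:2](=O)[O:6]2>>O=[C:2]=[O:6].CC(=O)O[C@H]1C(C)(C)[CH:8]=[CH:1][CH:5]=[CH:7]1`, which bonds are gone on the product side, which are new, and what stands at the reacting atoms?

As drawn, from left to right, this step is a retro-Diels-Alder loss of carbon dioxide from the bicyclic adduct of a 2-pyrone and an alkene.

C8 carries one hydrogen and is bonded to C1, to O6 and to a ring carbon bearing two methyl groups. C7 carries one hydrogen and is bonded to C5, to C2 and to a ring carbon bearing an acetoxy group. These two carbons are the bridgeheads of the reactant, and three bridges join them: the alkene unit of C1 and C5, the lactone unit of O6 and C2, and the two saturated carbons with the methyl and acetoxy groups. Any two of the bridges close a six-membered ring. C2 also carries a carbonyl oxygen.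

Two molecules stand on the product side. One is carbon dioxide, made up of C2, O6 and the carbonyl oxygen. The other is a cyclohexadiene, a six-membered ring of C1, C5, C7, C8 and the two saturated carbons.

C7-C2 breaks, and C8-O6 breaks. The new bonds on the product side are double bonds: C1-C8 rises to a double bond, C7-C5 rises to a double bond, and O6-C2 rises to a double bond. C5-C1, the double bond of the reactant, drops to a single bond.

Both levels are run on one set of geometries, from B3LYP-D3(BJ)/def2-SVP; by reaction energy is meant the difference between the separate, relaxed molecules of the two sides; electronic energies in the gas phase are used throughout. The reaction energy of this step is -9.2 kcal/mol at B3LYP/def2-SVP, -2.6 kcal/mol at B3LYP-D3(BJ)/def2-SVP; the shift is +6.6 kcal/mol. Within the class, over 384 counted steps, shifts run from +5.5 kcal/mol to +7.2 kcal/mol in eight cases of ten, with a median of +6.2 kcal/mol; this step, one of those counted, lies inside that span. For a further step of this class, add 6.2 kcal/mol to the value at B3LYP/def2-SVP, and the result estimates its reaction energy at B3LYP-D3(BJ)/def2-SVP, allowing 1.0 kcal/mol (how far the span above reaches from its median); the margin tells how well the one level can stand in for the other in this class, not how accurate either is. This step by the rule: -9.2 kcal/mol plus 6.2 kcal/mol comes to -3.0 kcal/mol, against -2.6 kcal/mol at B3LYP-D3(BJ)/def2-SVP, 0.4 kcal/mol away, inside the margin.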